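The two molecules are `COC(=O)[c:8]1[cH:9][cH:7]o[cH:3]1` and `C/[CH:4]=[N:5]/C`. In the ring compound, a five-membered ring with one oxygen atom, the methyl ester group sits on C8. C3 and C7 are the two ring carbons bonded to the ring oxygen, and C9 lies between C8 and C7. In the open-chain molecule, C4 carries a methyl group and a hydrogen, and N5 carries a methyl group.

Which bonds must change to reach `COC(=O)[C:8]1=[CH:9][C@H:7]2O[C@@H:3]1[C@@H:4](C)[N:5]2C`? C3-C4 forms and C7-N5 forms. C3-C8 drops to a single bond, C9-C7 drops to a single bond, and C4-N5 drops to a single bond. C8-C9 rises to a double bond, with the ester group still on C8. The ring oxygen ends as a bridge between C3 and C7.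

What shape does the saddle point take? The reacting atoms C3, C4, N5, C7, C9 and C8 form a ring of six atoms there, and the approach is endo. The saddle point and the minima on both sides were optimised at B3LYP-D3(BJ)/def2-SVP in the gas phase; each other level enters as a single point on those structures.

How high is the barrier at the geometry's own level? A convention comes before any energy: unless something else is named, an energy here is an electronic energy at B3LYP-D3(BJ)/def2-SVP in the gas phase, and a barrier is counted from the separated molecules. The optimised saddle point has a barrier of 28.5 kcal/mol in electronic energy above the separated molecules at B3LYP-D3(BJ)/def2-SVP in the gas phase.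

What do the other levels give for this saddle point? With the same family of names taken in turn, there is a barrier of 37.1 kcal/mol in electronic energy above the separated molecules at B3LYP/6-31G(d)//B3LYP-D3(BJ)/def2-SVP in the gas phase. Next comes a barrier of 27.8 kcal/mol in electronic energy above the separated molecules at B3LYP-D3(BJ)/6-31G(d)//B3LYP-D3(BJ)/def2-SVP in the gas phase. The triple-zeta single point yields a barrier of 33.1 kcal/mol in electronic energy above the separated molecules at B3LYP-D3(BJ)/def2-TZVP//B3LYP-D3(BJ)/def2-SVP in the gas phase. Then there is a barrier of 25.0 kcal/mol in electronic energy above the separated molecules at PBE0-D3(BJ)/def2-SVP//B3LYP-D3(BJ)/def2-SVP in the gas phase. The remaining single point has a barrier of 34.2 kcal/mol in electronic energy above the separated molecules at ωB97X-D/def2-TZVP//B3LYP-D3(BJ)/def2-SVP in the gas phase.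

Where does the product lie against the two starting molecules? At the geometry's own level the calculation finds a 0.7 kcal/mol reaction energy in electronic energy between the separate, relaxed molecules of the two sides at B3LYP-D3(BJ)/def2-SVP in the gas phase. The single points give a 9.0 kcal/mol reaction energy in electronic energy between the separate, relaxed molecules of the two sides at B3LYP/6-31G(d)//B3LYP-D3(BJ)/def2-SVP in the gas phase and a 0.1 kcal/mol reaction energy in electronic energy between the separate, relaxed molecules of the two sides at B3LYP-D3(BJ)/6-31G(d)//B3LYP-D3(BJ)/def2-SVP in the gas phase. Beside these stand a 6.3 kcal/mol reaction energy in electronic energy between the separate, relaxed molecules of the two sides at B3LYP-D3(BJ)/def2-TZVP//B3LYP-D3(BJ)/def2-SVP in the gas phase and a -7.7 kcal/mol reaction energy in electronic energy between the separate, relaxed molecules of the two sides at PBE0-D3(BJ)/def2-SVP//B3LYP-D3(BJ)/def2-SVP in the gas phase. The remaining value is a 0.0 kcal/mol reaction energy in electronic energy between the separate, relaxed molecules of the two sides at ωB97X-D/def2-TZVP//B3LYP-D3(BJ)/def2-SVP in the gas phase.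

How far does each barrier stand from that of the geometry's own level? In electronic energy in the gas phase, the change from B3LYP-D3(BJ)/def2-SVP to B3LYP/6-31G(d)//B3LYP-D3(BJ)/def2-SVP raises the barrier, counted from the separated molecules, by 8.6 kcal/mol. In electronic energy in the gas phase, the change from B3LYP-D3(BJ)/def2-SVP to B3LYP-D3(BJ)/6-31G(d)//B3LYP-D3(BJ)/def2-SVP moves the barrier, counted from the separated molecules, by 0.7 kcal/mol, which counts as about the same. In electronic energy in the gas phase, the change from B3LYP-D3(BJ)/def2-SVP to B3LYP-D3(BJ)/def2-TZVP//B3LYP-D3(BJ)/def2-SVP raises the barrier, counted from the separated molecules, by 4.7 kcal/mol. In electronic energy in the gas phase, the change from B3LYP-D3(BJ)/def2-SVP to PBE0-D3(BJ)/def2-SVP//B3LYP-D3(BJ)/def2-SVP lowers the barrier, counted from the separated molecules, by 3.5 kcal/mol. In electronic energy in the gas phase, the change from B3LYP-D3(BJ)/def2-SVP to ωB97X-D/def2-TZVP//B3LYP-D3(BJ)/def2-SVP raises the barrier, counted from the separated molecules, by 5.7 kcal/mol.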